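`c1ccc(O[C:2](/[CH:5]=[CH:9]\[CH:3]=[CH2:6])=[CH2:8])cc1>>c1ccc(O[C:2]2=[CH:5][CH:9]=[CH:3][CH2:6][CH2:8]2)cc1`

`Clc1ccccc1[C:2](/[CH:5]=[CH:9]\[CH:3]=[CH2:6])=[CH2:8]>>Clc1ccccc1[C:2]1=[CH:5][CH:9]=[CH:3][CH2:6][CH2:8]1`

The pair shown is made of two reactions of a single class: from left to right as drawn, a 6 pi electrocyclic ring closure each time.

In the phenoxy member and the 2-chlorophenyl member alike, the left-hand side holds one open chain of six carbon atoms, running C8, C2, C5, C9, C3, C6, with double bonds at C2-C8, C9-C5 and C6-C3 and with methylene ends at C8 and C6. The right-hand side of each reaction holds a six-membered carbon ring built from those same six atoms. That ring contains one bond absent from the left-hand side: the new bond C6-C8, which closes the ring. Three double bonds are gone: C2-C8, C9-C5 and C6-C3 each drops to a single bond. In exchange, C5-C2 and C3-C9 each rises to a double bond. The one group that is changed stands on C2, itself an atom whose bonds change. In the phenoxy member, an oxygen atom links C2 to a benzene ring. In the 2-chlorophenyl member, C2 is bonded directly to a benzene ring, with chlorine on the ring carbon next to the point of attachment. On the right-hand side the group stands on C2 again, now a ring atom between C5 and C8.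

The same structures, those optimised at B3LYP-D3(BJ)/def2-SVP, are used at both levels; a reaction energy is, for both members, the difference between the reactant and the product, each at its lowest located minimum, left-hand side subtracted from right-hand side; gas phase and electronic energy are common to the four reaction energies; which member has the lower, that is the more negative, reaction energy is said only for differences above 1.0 kcal/mol.

At B3LYP/def2-SVP the phenoxy member shows a reaction energy of -17.8 kcal/mol, the 2-chlorophenyl member one of -20.9 kcal/mol: a difference of 3.1 kcal/mol, and the 2-chlorophenyl member lies lower.

The reaction energies at B3LYP-D3(BJ)/def2-SVP are -19.0 kcal/mol (the phenoxy member) and -20.5 kcal/mol (the 2-chlorophenyl member); the difference comes to 1.5 kcal/mol, and the lower value belongs to the 2-chlorophenyl member.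

Run the 2-chlorophenyl member's reaction forwards and the phenoxy member's backwards, on paper: the energy of that exchange is the 2-chlorophenyl member's reaction energy less the phenoxy member's.

Putting B3LYP-D3(BJ)/def2-SVP in place of B3LYP/def2-SVP shifts the phenoxy member's reaction energy by -1.2 kcal/mol and the 2-chlorophenyl member's by +0.4 kcal/mol; that takes the difference from -3.1 kcal/mol to -1.5 kcal/mol: a change of 1.6 kcal/mol.

For this class the count runs over 108 pairs, which draw on 88 reactions: a reaction energy shifts by 1.0 kcal/mol in the median, a difference by 0.4 kcal/mol (sizes only); eight in ten differences change by 1.0 kcal/mol at most; a lower member is named at B3LYP/def2-SVP in 78 pairs; at B3LYP-D3(BJ)/def2-SVP that member stays lower in 75, gives way in none, and the call is too close in 3; this pair was itself counted.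

In the case of one more pair from this class, the difference at B3LYP/def2-SVP serves as the estimate at B3LYP-D3(BJ)/def2-SVP, to within 1.0 kcal/mol eight times out of ten; the ranking is kept in 75 of 78 ranked pairs; the 0.4 kcal/mol of a difference compares with 1.0 kcal/mol for a reaction energy on its own: at least double; agreement between the two settings is counted; the accuracy of either level is a separate matter.

In this pair the difference changes by 1.6 kcal/mol, outside the rule's 1.0 kcal/mol; at B3LYP/def2-SVP as at B3LYP-D3(BJ)/def2-SVP, the lower reaction energy belongs to the 2-chlorophenyl member.

How often such an estimate holds was counted on some computed cases of the class; for further cases it may hold less often.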